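`N#C[C:3]1=[C:5](C#N)[C@H:9]2[CH2:11][CH2:10][C@@H:1]1[CH:6]=[C:8]2c1ccc(Br)cc1`

C9-C11 and C1-C10 have to break in `N#C[C:3]1=[C:5](C#N)[C@H:9]2[CH2:11][CH2:10][C@@H:1]1[CH:6]=[C:8]2c1ccc(Br)cc1>>N#C[c:3]1[c:5](C#N)[cH:9][c:8](-c2ccc(Br)cc2)[cH:6][cH:1]1.[CH2:11]=[CH2:10]`.

The step drawn here, read from left to right, is a retro-Diels-Alder loss of an alkene from a bicyclooctadiene to an arene.

What is the molecule on the left? It is a bicyclic skeleton with two bridgehead carbons, C1 and C9. Three bridges of two carbons each join them. C3 and C5 form one bridge and are joined by a double bond. C6 and C8 form the second and are also joined by a double bond. C10 and C11 form the third and are joined by a single bond.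

What do these carbons carry? C1 and C9 each carry one hydrogen, and C10 and C11 are methylene carbons. C3 and C5 each carry a cyano group. C8 carries a para-bromophenyl group, and C6 carries one hydrogen.

What stands on the right? There are two molecules. One is ethene, made of the methylene carbons, and in it C10-C11 rises to a double bond. The other is a biaryl, whose central six-membered ring is built from the remaining skeleton carbons. That ring runs C1, C3, C5, C9, C8, C6, and C8 lies para to C3.

Which other bonds differ between the two sides? No bond joins atoms that were apart on the left. C9-C5, C9-C8, C3-C1 and C1-C6, single on the left, gain double-bond character in the new ring. C5-C3 and C6-C8, double on the left, are ring bonds of the arene on the right.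

Each reaction energy is taken between the separate, relaxed molecules of the two sides; only the level of the energy changes: the geometries are those of B3LYP-D3(BJ)/def2-SVP; electronic energies in the gas phase are used throughout.

The reaction energy of this step is -3.1 kcal/mol at B3LYP/def2-SVP, 4.6 kcal/mol at B3LYP-D3(BJ)/def2-SVP; that is a shift of +7.7 kcal/mol; the reaction energy's sign turns between the two levels.

In this class, with 149 steps counted, the median shift is +8.0 kcal/mol and eight of ten fall between +7.2 kcal/mol and +9.4 kcal/mol; this step is among those counted and lies inside that span.

As to a further step of the class, add 8.0 kcal/mol to the value at B3LYP/def2-SVP, and the result estimates its reaction energy at B3LYP-D3(BJ)/def2-SVP, usually to within 1.4 kcal/mol (how far the span above reaches from its median); what the margin covers is the shift's spread among the counted steps, not the error of either level.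

Worked on this step, -3.1 kcal/mol plus 8.0 kcal/mol makes 4.9 kcal/mol; the calculation at B3LYP-D3(BJ)/def2-SVP has 4.6 kcal/mol, a gap of 0.3 kcal/mol, inside the margin.

How often such an estimate holds was counted on some computed cases of the class; for further cases it may hold less often.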